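`C[C:8]1(C)[C:4](C=O)=[CH:9][CH2:5][S:1]1(=O)=O`

All right, let us look at what is on the board. We have a ring of five atoms. S1 carries two oxygens and sits between C8 and C5. C8 carries two methyl groups, and C5 is a methylene group. Next to C8 stands C4, which bears the formyl group and is double-bonded to C9.

Here is the step as drawn: `C[C:8]1(C)[C:4](C=O)=[CH:9][CH2:5][S:1]1(=O)=O>>C[C:8](C)=[C:4](C=O)[CH:9]=[CH2:5].O=[S:1]=O`. As drawn, from left to right, this step is a cheletropic loss of sulfur dioxide from a 3-sulfolene to a diene.

Reading across the arrow, we see that both bonds to S1, C8-S1 and C5-S1, break. C8-C4 rises to a double bond. C9-C5 rises to a double bond as well, and C4-C9 drops to a single bond.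

Now for our questions. How high is the barrier of this step? From which starting point do we count it? And what happens to that number when we change the level of theory or the medium?

We need a convention before we write any energy down: unless the sentence names something else, read every energy as electronic energy at ωB97M-V/def2-TZVP on geometries from B3LYP-D3(BJ)/def2-SVP in the gas phase and every barrier as measured from the reactant at its lowest located minimum. On that footing, the calculation gives a barrier of 36.6 kcal/mol in electronic energy above the reactant at its lowest located minimum at ωB97M-V/def2-TZVP//B3LYP-D3(BJ)/def2-SVP in the gas phase. The reactant end of the path is a starting point of its own, and counting from there we write a barrier of 36.6 kcal/mol in electronic energy above the minimum at the reactant end of the path at ωB97M-V/def2-TZVP//B3LYP-D3(BJ)/def2-SVP in the gas phase.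

Next we turn to the level of theory, keeping the structures as they are. With the saddle point and the minima on both sides kept as optimised at B3LYP-D3(BJ)/def2-SVP, the barrier in electronic energy above the reactant at its lowest located minimum in the gas phase comes to 22.6 kcal/mol at B3LYP-D3(BJ)/def2-SVP, 26.9 kcal/mol at B3LYP-D3(BJ)/def2-TZVP, 34.2 kcal/mol at M06-2X/def2-TZVP, 32.0 kcal/mol at ωB97X-D/def2-SVP and 36.6 kcal/mol at ωB97M-V/def2-TZVP. Let us write each shift on a line of its own. On the top line, in electronic energy in the gas phase, the change from B3LYP-D3(BJ)/def2-SVP to B3LYP-D3(BJ)/def2-TZVP//B3LYP-D3(BJ)/def2-SVP raises the barrier, counted from the reactant at its lowest located minimum, by 4.3 kcal/mol. On the next line, in electronic energy in the gas phase, the change from B3LYP-D3(BJ)/def2-SVP to ωB97X-D/def2-SVP//B3LYP-D3(BJ)/def2-SVP raises the barrier, counted from the reactant at its lowest located minimum, by 9.4 kcal/mol. On the line below, in electronic energy in the gas phase, the change from B3LYP-D3(BJ)/def2-SVP to M06-2X/def2-TZVP//B3LYP-D3(BJ)/def2-SVP raises the barrier, counted from the reactant at its lowest located minimum, by 11.6 kcal/mol.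

Last comes the medium: two solvents, with two continuum models for each. For the first solvent, going from the gas phase to a conductor-like polarizable continuum model of acetonitrile at B3LYP-D3(BJ)/def2-SVP, in electronic energy, raises the barrier, counted from the reactant at its lowest located minimum, by 1.8 kcal/mol. With its second model, going from the gas phase to the SMD (solvation model based on density) continuum model of acetonitrile at B3LYP-D3(BJ)/def2-SVP, in electronic energy, raises the barrier, counted from the reactant at its lowest located minimum, by 1.6 kcal/mol. Turning to the other solvent, going from the gas phase to a conductor-like polarizable continuum model of toluene at B3LYP-D3(BJ)/def2-SVP, in electronic energy, moves the barrier, counted from the reactant at its lowest located minimum, by 1.0 kcal/mol: the two values count as about the same. With the second model for that one, going from the gas phase to the SMD (solvation model based on density) continuum model of toluene at B3LYP-D3(BJ)/def2-SVP, in electronic energy, moves the barrier, counted from the reactant at its lowest located minimum, by 0.6 kcal/mol: the two values count as about the same.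

And where does the step lead? The step carries a reaction energy of 4.1 kcal/mol in electronic energy between the minima at the two ends of the path at B3LYP-D3(BJ)/def2-SVP in the gas phase. It also carries a reaction energy of 16.3 kcal/mol in electronic energy between the minima at the two ends of the path at ωB97M-V/def2-TZVP//B3LYP-D3(BJ)/def2-SVP in the gas phase.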